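Take a look at the step on the board: `C[C:1](F)=[CH2:4].N#Cc1cccc([C:3](=[O:10])[O:7][OH:9])c1>>C[C@:1]1(F)[CH2:4][O:9]1.N#Cc1cccc([C:3]([OH:10])=[O:7])c1`. Seeing these structures, the forecaster thought of the double bond as the nucleophile and of the peroxide end as the electrophile. The step drawn here, read from left to right, is an epoxidation of an alkene by a peracid (the Prilezhaev reaction). Partner A is `[CH2:4]=[C:1](C)F`, which bears C1 and C4, and partner B is `N#Cc1cccc([C:3](=[O:10])[O:7][OH:9])c1`, which bears C3, H9, O7, O9 and O10.

Read the drawing with me before going further. C1 carries the methyl group and the fluorine, and C4 is the methylene end. The cyano group sits on the ring of partner B. From the two sides of the arrow you can see that C4-O9, C1-O9 and H9-O10 form, while O9-H9 and O9-O7 break.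

Now ask yourself how high the climb might be. The forecaster reasoned that the methyl group on C1 would help by donation. It reasoned that the fluorine on the same carbon would withdraw density inductively and leave the double bond poorer in electrons than that of a plain methylalkene. The forecaster expected a barrier somewhat above that of a simple alkene. The forecaster thought that the cyano group would pull density from the carbonyl and weaken the peroxide bond. That effect should partly compensate. From this balance the forecaster inferred one figure for the barrier above the complex of the two partners.

And the lengths? The forecaster reasoned that positive charge would be best accommodated at C1, where the methyl group and the fluorine lone pairs could stabilise it. O9 should then sit closer to C4 than to C1. It guessed a length for C4-O9 on that ground. The forecaster assumed that the proton transfer would lag behind the oxygen transfer. H9 should still sit essentially on O9 at the saddle point, with O9-H9 only slightly stretched. What would all of that make? The forecaster concluded that partial forming bonds, a lengthened peroxide bond and a slightly stretched hydroxyl bond would make a central transition state.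

Now let us go to the calculation. The saddle point has a single imaginary frequency of 425i cm-1, and the path runs in one stage.

Start with the methylene end, where the optimised structure has a C4-O9 distance of 2.05 Å at the transition state, against a C4-O9 distance of 1.45 Å at the product end of the path. The blind forecast of 2.00 Å for C4-O9 at the transition state was 0.05 Å too short, which counts as a hit. Compare the two carbons: C1-O9 at the transition state, 2.16 Å, is longer than C4-O9, 2.05 Å.

What about the proton? The hydroxyl bond shows an O9-H9 distance of 0.99 Å at the reactant end of the path and an O9-H9 distance of 1.01 Å at the transition state. The forecast of 1.02 Å for O9-H9 was 0.01 Å too long, which counts as a hit. On the receiving side stands an H9-O10 distance of 1.63 Å. And the peroxide bond? You find an O9-O7 distance of 1.42 Å at the reactant end of the path and an O9-O7 distance of 1.83 Å at the transition state.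

How far has each bond come? By bond order is meant the Wiberg bond order in the IAO basis, by charge the IAO charge, at B3LYP-D3(BJ)/def2-SVP. The bond order of C1-O9 at the transition state, 0.22, is smaller than that of C4-O9, 0.34, and the bond order of O9-O7 at the transition state, 0.52, is smaller than that of O9-H9, 0.71. O9-O7 has covered 47% of the way to its product bond order at the transition state, and C4-O9 has covered 36% of the way to its product bond order. C1-O9 has covered 23% of the way to its product bond order. H9-O10 has covered 15% of the way to its product bond order, and O9-H9 has covered 9% of the way to its product bond order. On average the several forming and breaking bonds stand at 26% of their change in bond order. The blind forecast that the transition state would be central does not hold: the transition state is early.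

Which bonds carry the motion at the saddle point? C4-O9 makes up 39% of the stretching of the several forming and breaking bonds in the imaginary mode, and O9-O7 makes up 32% of the stretching of the several forming and breaking bonds in the imaginary mode. As for the sequence on the oxygen side, along the path O9-O7 changes before H9-O10. For the proton itself, along the path H9-O10 and O9-H9 change together.

What has moved between the two molecules by this point? Partner A has given up 0.35 e of charge at the transition state, and partner B has taken up 0.35 e of charge at the transition state.

That leaves the energy, and here you need the convention. Barriers are counted from the complex of the two partners; unless something else is named they are given in electronic energy, in the gas phase, at ωB97M-V/def2-TZVP//B3LYP-D3(BJ)/def2-SVP. What does it cost to bend each molecule into its saddle-point shape? The electronic distortion energy of partner B at B3LYP-D3(BJ)/def2-SVP in the gas phase, 26.6 kcal/mol, is larger than that of partner A, 1.6 kcal/mol. Next to these costs stands an electronic interaction energy of -17.2 kcal/mol between the two distorted partners at the transition state at B3LYP-D3(BJ)/def2-SVP in the gas phase.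

How does the step end? Between the two ends of the path stands a reaction energy of -58.8 kcal/mol in electronic energy between the minima at the two ends of the path at ωB97M-V/def2-TZVP//B3LYP-D3(BJ)/def2-SVP in the gas phase.

And how high is the climb from the complex? With the saddle point and the minima on both sides kept as optimised at B3LYP-D3(BJ)/def2-SVP, the barrier in electronic energy above the complex of the two partners in the gas phase comes to 17.4 kcal/mol at B3LYP-D3(BJ)/def2-SVP, 15.5 kcal/mol at B3LYP-D3(BJ)/6-31G(d), 29.4 kcal/mol at M06-2X/6-31G(d), 20.1 kcal/mol at PBE0-D3(BJ)/def2-SVP and 25.7 kcal/mol at ωB97M-V/def2-TZVP. The blind forecast of 18.0 kcal/mol for the barrier in electronic energy above the complex of the two partners at ωB97M-V/def2-TZVP//B3LYP-D3(BJ)/def2-SVP in the gas phase was 7.7 kcal/mol too low.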